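What happens to the bonds in `C[C@@:8]1(c2cccc(C#N)c2)[CH:2]=[CH:4][CH2:9]1>>C/[C:8](c1cccc(C#N)c1)=[CH:2]/[CH:4]=[CH2:9]`, and how high is the barrier?

C8-C9 is the bond that breaks, C8-C2 rises to a double bond, C4-C9 rises to a double bond, and C2-C4 drops to a single bond. As drawn, from left to right, this step is an electrocyclic ring opening of a cyclobutene.

Let us read the reactant carefully, atom by atom. It is a neutral hydrocarbon ring bearing one substituted aryl group, and its ring has four carbons: C8, C2, C4 and C9. C2 and C4 carry the ring's double bond, and each of them bears one hydrogen. C9 is a methylene carbon, with two hydrogens, and it links C4 back to C8. C8 is the substituted ring carbon. It has no hydrogen, and its four neighbours are all carbons: C2, C9, the carbon of a methyl group and a carbon of a benzene ring. That benzene ring carries a cyano group in the meta position relative to C8. C8 is also a stereocentre, and the reactant is drawn as one defined configuration.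

The product is an open-chain diene with double bonds C8-C2 and C4-C9. C8 now bears the methyl group and the aryl ring on its double bond, and C9 is a terminal methylene end. The new double bond at C8 is drawn with the methyl group and C4 on opposite sides, which places the aryl ring on the same side as C4. The stereocentre at C8 is gone. The benzene ring, the cyano group and the methyl group keep all of their own bonds.

Gas phase, electronic energies, barriers from the reactant at its lowest located minimum; the geometries come from B3LYP-D3(BJ)/def2-SVP. Between M06-2X/def2-TZVP and ωB97M-V/def2-TZVP this step's barrier moves by +0.8 kcal/mol: from 36.6 kcal/mol to 37.4 kcal/mol. Of its class 208 steps are computed alike: for them that move has a median of +0.3 kcal/mol, and eight of ten lie between 0.0 kcal/mol and +0.9 kcal/mol: this step lies inside that span. The class's median move, +0.3 kcal/mol, is small: what counts on a next step of this class computed alike is the allowance: the barrier at M06-2X/def2-TZVP with the median added came within 0.6 kcal/mol of the barrier at ωB97M-V/def2-TZVP in eight of ten or more of these steps. Tried on this step: 36.9 kcal/mol expected, 37.4 kcal/mol found at ωB97M-V/def2-TZVP: off by 0.5 kcal/mol, inside the allowance.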